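Let us put the reaction on the board and read the drawing slowly: `C[C@@:4]12C[C@@H](C(N)=O)[C@@H:7]([CH:5]=[N:3]1)[N:2]=[N:1]2>>C[C:4]1=[N:3][CH:5]=[CH:7][C@H](C(N)=O)C1.[N:2]#[N:1]`. On the left stands a bridged molecule with two bridgehead carbons, C4 and C7. C4 carries a methyl group, and C7 carries a hydrogen. Three bridges of two atoms each run between these carbons. N1 and N2 form one bridge, joined by a double bond. N3 and C5 form the second, also joined by a double bond. The third is saturated: a methylene group bonded to C4, and a ring carbon bearing the carboxamide group, bonded to C7. The methyl group therefore sits on one reacting atom, and the carboxamide group sits on the neighbour of the other. On the right stand `N#N` and a single ring of six atoms, `CC1=NC=C[C@H](C(N)=O)C1`, which keeps both the methyl and the carboxamide group.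

The step drawn here, read from left to right, is a retro-Diels-Alder loss of dinitrogen from the bicyclic adduct of an azine and an alkene.

Which bonds have to change? Reading from left to right, C4-N1 breaks and N2-C7 breaks. These are the two links that tie the nitrogen bridge to the bridgeheads. C4-N3 rises to a double bond, C7-C5 rises to a double bond, C5-N3 drops to a single bond, and N1-N2 rises to a triple bond. Every change apart from the two breaking links is a change of bond order between atoms that are already joined.

The two links end at quite different carbons, one bearing the methyl group and the other next to the carbon with the carboxamide group. Two questions are open. Where on the path does the transition state lie? And do the two breaking bonds change together or one after the other?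

To keep our bookkeeping clear, energies are given in electronic energy at B3LYP-D3(BJ)/def2-SVP in the gas phase, unless something else is named, and a barrier is counted from the minimum at the reactant end of the path. For the bonds, bond orders are Wiberg bond orders in the IAO basis.

Now we walk the path from the reactant end, with our eyes on the nitrogen bridge. Along that walk, the transition state comes at 26% of the stretch of the path in which the bonds change. Judged by how far the bond changes have come, the transition state is early. We stop at this place and look at the two links and the energy. At 26% of the stretch of the path in which the bonds change the electronic energy at B3LYP-D3(BJ)/def2-SVP in the gas phase is 6.8 kcal/mol above the minimum at the reactant end of the path, with C4-N1 at 1.80 Å (bond order 0.58), N2-C7 at 1.83 Å (0.58).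

How high is the climb for the whole molecule? It comes out as a 6.8 kcal/mol barrier in electronic energy above the minimum at the reactant end of the path at B3LYP-D3(BJ)/def2-SVP in the gas phase. Right beside it stands a 10.2 kcal/mol barrier in electronic energy above the minimum at the reactant end of the path at ωB97M-V/def2-TZVP//B3LYP-D3(BJ)/def2-SVP in the gas phase.

Now the second question, on the two links with their different ends. At the transition state, N2-C7 and C4-N1 are about equally far along. Along the path N2-C7 and C4-N1 change together. At which place along the stretch does each one reach the midpoint of its change? C4-N1 reaches half of its change at 34% of the stretch of the path in which the bonds change, and N2-C7 reaches half of its change at 34% of that stretch. The path runs in one stage.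

We move on along the stretch and look at the same two links again, and at the energy there. At 95% of the stretch of the path in which the bonds change the electronic energy at B3LYP-D3(BJ)/def2-SVP in the gas phase is 21.0 kcal/mol below the minimum at the reactant end of the path, with C4-N1 at 2.45 Å (bond order 0.05), N2-C7 at 2.50 Å (0.06). At 95% of that stretch the path is not yet at its end: the energy there lies 13.7 kcal/mol above the minimum at the product end of the path. The calculation gives a reaction energy of -34.7 kcal/mol in electronic energy between the minima at the two ends of the path at B3LYP-D3(BJ)/def2-SVP in the gas phase.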